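The forecaster thought at once of a four-atom exchange on seeing the two molecules side by side. To set the scene, partner A is `[H]/N=[C:1](\C)[NH2:4]`, which bears C1 and N4, and partner B is `C[C:5]1=[CH:6]C1`, which bears C5 and C6. The whole step reads `[H]/N=[C:1](\C)[NH2:4].C[C:5]1=[CH:6]C1>>[H]/N=[C:1](\C)[CH:6]1C[C:5]1(C)[NH2:4]`. As drawn, the amino nitrogen N4 leaves the amidine carbon C1 and ends up on the methyl-bearing ring carbon C5. The carbon C1 attaches itself to the neighbouring ring carbon C6. In the product the three-membered ring is still there, now with single bonds all round.

The forecaster reasoned that an exchange of this kind through a ring of four atoms should be electronically disfavoured. It reasoned that the lone pair on the amino nitrogen would be shared with the imine, so that the bond from carbon to nitrogen should cost extra to break. The forecaster argued that the ring double bond would give up energy on turning into a saturated ring, and that this should take something off the barrier. Weighing the two, the forecaster expected the barrier to stay large all the same. For the geometry, the forecaster pictured the old bond to nitrogen as substantially stretched at the top of the hill, and it thought that the new bond from nitrogen to the ring carbon would still be long there. The forecaster judged that making and breaking would both be partway through, and it concluded that the transition state should be central.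

Now to the calculation, starting with the geometry. The reacting atoms C1, N4, C5 and C6 make up the ring of four atoms at the saddle point. The bond that the amidine has to give up comes out of the optimisation with C1-N4 at 1.38 Å at the reactant end of the path, and at the top of the hill the structure has C1-N4 at 1.48 Å at the transition state. On that distance, the forecast of 2.05 Å for C1-N4 was 0.57 Å too long.

The new bond from nitrogen to the ring is the next thing to look at. The optimised saddle point shows C5-N4 at 1.71 Å, against C5-N4 at 1.44 Å at the product end of the path. The blind forecast of 2.15 Å for C5-N4 at the transition state was 0.44 Å too long.

The remaining new bond joins the two carbons. For it the calculation finds C6-C1 at 2.56 Å, while the finished product has C6-C1 at 1.50 Å at the product end of the path.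

Lengths are one way of looking at it, and bond orders are another. A word on definitions: bond orders are Wiberg bond orders in the IAO basis and charges are IAO charges, at B3LYP-D3(BJ)/def2-SVP. By that count, C5-N4 stands at 59% of its change in bond order at the transition state, and C1-N4 stands at 21% of its change in bond order. For the carbon-carbon link, C6-C1 stands at 10% of its change in bond order. The former double bond of the ring shows a bond order of 1.19 for C5-C6. Along the whole route, along the path C6-C1 lags behind C5-N4, and the path runs in one stage.

The charges show where the electrons go meanwhile. The ring carbon C6 starts with a charge of -0.19 e on C6 at the reactant end of the path and carries a charge of -0.51 e on C6 at the transition state. The nitrogen goes from a charge of -0.49 e on N4 at the reactant end of the path to a charge of -0.29 e on N4 at the transition state.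

What does it cost to get there? For the energies, the level is ωB97M-V/def2-TZVP//B3LYP-D3(BJ)/def2-SVP in the gas phase and the energies are given in electronic energy, unless something else is named; a barrier is counted from the separated molecules. Splitting the climb between the two molecules, the electronic distortion energy of partner B at B3LYP-D3(BJ)/def2-SVP in the gas phase, 28.7 kcal/mol, is larger than that of partner A, 6.8 kcal/mol. On top of the bending comes an electronic interaction energy of 1.4 kcal/mol between the two distorted partners at the transition state at B3LYP-D3(BJ)/def2-SVP in the gas phase. The climb itself comes out as a 37.0 kcal/mol barrier in electronic energy above the separated molecules at B3LYP-D3(BJ)/def2-SVP in the gas phase. The refined energy is a 39.2 kcal/mol barrier in electronic energy above the separated molecules at ωB97M-V/def2-TZVP//B3LYP-D3(BJ)/def2-SVP in the gas phase. Against this number, the blind forecast of 48.0 kcal/mol for the barrier in electronic energy above the separated molecules at ωB97M-V/def2-TZVP//B3LYP-D3(BJ)/def2-SVP in the gas phase was 8.8 kcal/mol too high.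

That leaves the question of where on the route the saddle point sits. Over the set of bonds, the three forming and breaking bonds have made 30% of their change in bond order on average at the transition state. As to its position, the blind forecast that the transition state would be central does not hold: the saddle point is early.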